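Two bonds have to be made in `[N-:7]=[N+:3]=[O:4].CN(C)C(=O)[C:9](C)=[CH2:1]>>CN(C)C(=O)[C@:9]1(C)[O:4][N:3]=[N:7][CH2:1]1`: O4-C9 and N7-C1. Does anything come apart as drawn? Nothing does, but C9-C1 drops to a single bond, and O4-N3 drops to a single bond. Now look at the atoms themselves. C9 carries the methyl group and the dimethylamide group, and C1 is the methylene end. In the product O4 is bonded to C9 and N7 to C1, so O4, N3, N7, C1 and C9 make up a ring of five atoms.

As drawn, from left to right, this step is a 1,3-dipolar cycloaddition of nitrous oxide to an alkene.

Where do the energies of this step come from? The saddle point and the minima on both sides were optimised at B3LYP-D3(BJ)/def2-SVP in the gas phase, and at that saddle point the reacting atoms form a ring of five atoms. Every other level you meet in this case is a single point on those same geometries. That leaves you three questions. How high is the barrier? How far does the number differ from level to level? And what energy lies between the two sides of the reaction?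

Unless something else is named, an energy here is an electronic energy at B3LYP-D3(BJ)/def2-SVP in the gas phase and a barrier is counted from the separated molecules.

What does the first single point do to the barrier? In electronic energy in the gas phase, the change from B3LYP-D3(BJ)/def2-SVP to M06-2X/6-311+G(d,p)//B3LYP-D3(BJ)/def2-SVP raises the barrier, counted from the separated molecules, by 4.3 kcal/mol. And a different functional on a different basis set? In electronic energy in the gas phase, the change from B3LYP-D3(BJ)/def2-SVP to PBE0-D3(BJ)/def2-TZVP//B3LYP-D3(BJ)/def2-SVP raises the barrier, counted from the separated molecules, by 3.1 kcal/mol. Keep that basis set and turn to a third functional: in electronic energy in the gas phase, the change from B3LYP-D3(BJ)/def2-SVP to ωB97M-V/def2-TZVP//B3LYP-D3(BJ)/def2-SVP raises the barrier, counted from the separated molecules, by 5.5 kcal/mol. Now take a fourth functional, on the basis set of the first single point: in electronic energy in the gas phase, the change from B3LYP-D3(BJ)/def2-SVP to ωB97X-D/6-311+G(d,p)//B3LYP-D3(BJ)/def2-SVP raises the barrier, counted from the separated molecules, by 5.2 kcal/mol. That same functional on the other basis set remains: in electronic energy in the gas phase, the change from B3LYP-D3(BJ)/def2-SVP to ωB97X-D/def2-TZVP//B3LYP-D3(BJ)/def2-SVP raises the barrier, counted from the separated molecules, by 8.5 kcal/mol.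

And the barriers themselves? One set of structures, the saddle point and the minima on both sides as optimised at B3LYP-D3(BJ)/def2-SVP, gives a barrier in electronic energy above the separated molecules in the gas phase of 26.2 kcal/mol at B3LYP-D3(BJ)/def2-SVP, 30.5 kcal/mol at M06-2X/6-311+G(d,p), 29.3 kcal/mol at PBE0-D3(BJ)/def2-TZVP, 31.7 kcal/mol at ωB97M-V/def2-TZVP, 31.4 kcal/mol at ωB97X-D/6-311+G(d,p) and 34.7 kcal/mol at ωB97X-D/def2-TZVP.

Now the two ends of the path. For the level of the geometries, you have a reaction energy of -9.3 kcal/mol at B3LYP-D3(BJ)/def2-SVP in the gas phase, in electronic energy, between the separate, relaxed molecules of the two sides. Next comes a reaction energy of -14.8 kcal/mol at M06-2X/6-311+G(d,p)//B3LYP-D3(BJ)/def2-SVP in the gas phase, in electronic energy, between the separate, relaxed molecules of the two sides. Then you have a reaction energy of -11.0 kcal/mol at PBE0-D3(BJ)/def2-TZVP//B3LYP-D3(BJ)/def2-SVP in the gas phase, in electronic energy, between the separate, relaxed molecules of the two sides. The third single point brings a reaction energy of -13.0 kcal/mol at ωB97M-V/def2-TZVP//B3LYP-D3(BJ)/def2-SVP in the gas phase, in electronic energy, between the separate, relaxed molecules of the two sides. The fourth carries a reaction energy of -11.7 kcal/mol at ωB97X-D/6-311+G(d,p)//B3LYP-D3(BJ)/def2-SVP in the gas phase, in electronic energy, between the separate, relaxed molecules of the two sides. The series closes with a reaction energy of -8.3 kcal/mol at ωB97X-D/def2-TZVP//B3LYP-D3(BJ)/def2-SVP in the gas phase, in electronic energy, between the separate, relaxed molecules of the two sides.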